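What the forecaster had in hand was the reaction as drawn, with the bonds that change: `CN(C)C(=O)[CH:2]=[N+:7]=[N-:1].COC(=O)OC[C:3]#[CH:9]>>COC(=O)OC[C:3]1=[CH:9][C@@H:2](C(=O)N(C)C)[N:7]=[N:1]1`. No energy, length or charge from the calculation was in view. The step drawn here, read from left to right, is a 1,3-dipolar cycloaddition of a diazo compound to an alkyne. Partner A is `CN(C)C(=O)[CH:2]=[N+:7]=[N-:1]`, which bears N1, C2 and N7, and partner B is `[CH:9]#[C:3]COC(=O)OC`, which bears C3 and C9.

Start with the drawing. C2 bears the dimethylamide group and one hydrogen, and it is joined to N7. N7 carries the formal positive charge, and N1, the terminal nitrogen, carries the formal negative charge. On the other side, C9 is the alkyne carbon with the hydrogen, and C3 bears the methylene of the carbonate side chain. C2-C9 and N1-C3 are the two bonds that form. C2-N7 drops to a single bond, and C3-C9 drops from a triple to a double bond. In the product, C2, C9, C3, N1 and N7 make up a five-membered ring.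

The forecaster thought the dimethylamide group would pull electron density out of the diazo unit and leave the diazo carbon less nucleophilic. It judged the carbonate to be a weak withdrawing group acting through the methylene. It expected neither partner to be strongly activated. The forecaster reasoned that the loss of freedom when two molecules become one would add to the barrier. Its figure for the barrier was built on those points.

For the shape of the saddle point, the forecaster reasoned that the filled orbital of the diazo compound would meet the empty orbital of the alkyne. It expected that contact to be concentrated on C2 and C9. It thought the nitrogen end would be the poorer donor. It expected N1-C3 to be the longer of the two new bonds. The forecaster pictured the ring as partly closed at the transition state and judged that state to be central.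

Now to the computed path. The setting, unless another is named: free energy (harmonic, 1 M), ωB97M-V/def2-TZVP//B3LYP-D3(BJ)/def2-SVP, the gas phase, with a barrier measured from the separated molecules. The path has a single stage. For the whole step the calculation arrives at a -35.9 kcal/mol reaction energy between the separate, relaxed molecules of the two sides, in free energy (harmonic, 1 M) at ωB97M-V/def2-TZVP//B3LYP-D3(BJ)/def2-SVP in the gas phase.

How high is the climb to the saddle point? One set of structures, the saddle point and the minima on both sides as optimised at B3LYP-D3(BJ)/def2-SVP, gives a barrier in free energy (harmonic, 1 M) above the separated molecules in the gas phase of 24.0 kcal/mol at B3LYP-D3(BJ)/def2-SVP, 30.4 kcal/mol at B3LYP/6-31G(d), 30.9 kcal/mol at M06-2X/def2-TZVP, 27.9 kcal/mol at ωB97X-D/def2-SVP and 29.2 kcal/mol at ωB97M-V/def2-TZVP. The blind forecast of 30.0 kcal/mol for the barrier in free energy (harmonic, 1 M) above the separated molecules at ωB97M-V/def2-TZVP//B3LYP-D3(BJ)/def2-SVP in the gas phase came out 0.8 kcal/mol too high, which counts as a hit.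

Next comes the geometry. The saddle point has the reacting atoms in a ring of five atoms. The carbon-carbon contact in that ring is C2-C9 at 2.19 Å at the transition state. The forecast of 2.25 Å for C2-C9 came out 0.06 Å too long, which counts as a hit. The nitrogen-carbon contact is N1-C3 at 2.36 Å. The forecast of 2.45 Å for N1-C3 came out 0.09 Å too long, which counts as a hit. The closed ring comes with C2-C9 at 1.49 Å at the product end of the path and N1-C3 at 1.43 Å.

What does it cost to bring the partners into that shape? Bending partner A into place carries an electronic distortion energy of partner A of 20.6 kcal/mol at B3LYP-D3(BJ)/def2-SVP in the gas phase. Partner B carries an electronic distortion energy of partner B of 8.9 kcal/mol at B3LYP-D3(BJ)/def2-SVP in the gas phase. Set against these stands an electronic interaction energy of -17.5 kcal/mol between the two distorted partners at the transition state at B3LYP-D3(BJ)/def2-SVP in the gas phase.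

The last question is how far the bonds have come. The bond orders are of Wiberg's kind, in the IAO basis and the charges are IAO charges, at B3LYP-D3(BJ)/def2-SVP. Among the bonds already present, the saddle point has a bond order of 1.28 for C2-N7 at the transition state, a bond order of 2.54 for C9-C3 and a bond order of 2.30 for N7-N1. The new bonds show a bond order of 0.32 for C2-C9 and a bond order of 0.24 for N1-C3. C2-C9 has covered 31% of the way to its product bond order, and N1-C3 has covered 21% of the way to its product bond order. On average the two forming bonds stand at 26% of their change in bond order. The blind forecast that the transition state would be central does not hold: this is an early transition state.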